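Student: When someone quotes "the barrier" of this rearrangement, which number do they mean?

Tutor: Let us begin with the drawn structure, `CC(C)C[C:7]([CH2:5][O:3][CH:9]=[CH2:4])=[CH2:6]`. The oxygen O3 links a vinyl group, C9 and C4, to an allyl group, C5, C7 and C6. The middle allyl carbon C7 carries an isobutyl group. Both ends, C4 and C6, are plain methylene carbons. In the step, C4-C6 forms and O3-C5 breaks. C9-O3 rises to a double bond, C5-C7 rises to a double bond, C4-C9 drops to a single bond, and C7-C6 drops to a single bond. The result is the aldehyde `C=C(CCC=O)CC(C)C`. The reacting atoms form a ring of six atoms at the transition state, and its shape is a boat.

What would one expect from the structures alone? The forecaster reasoned that the isobutyl group on C7 stands apart from the new bond and should change the climb hardly at all. It reasoned that a boat should cost more than a chair, and that the barrier should be set accordingly. For the reaction energy, the forecaster argued that the new carbonyl group should pay for the bonds given up, so the step should release energy.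

Now a convention is needed: energies are given in electronic energy at ωB97M-V/def2-TZVP//B3LYP-D3(BJ)/def2-SVP in the gas phase, unless something else is named, and a barrier is counted from the reactant at its lowest located minimum. For this saddle point the calculation finds a barrier of 37.2 kcal/mol in electronic energy above the reactant at its lowest located minimum at ωB97M-V/def2-TZVP//B3LYP-D3(BJ)/def2-SVP in the gas phase. As to that height, the blind forecast of 33.0 kcal/mol for the barrier in electronic energy above the reactant at its lowest located minimum at ωB97M-V/def2-TZVP//B3LYP-D3(BJ)/def2-SVP in the gas phase was 4.2 kcal/mol too low. The two sides of the step are separated by a -17.6 kcal/mol reaction energy in electronic energy between the separate, relaxed molecules of the two sides at ωB97M-V/def2-TZVP//B3LYP-D3(BJ)/def2-SVP in the gas phase. The blind forecast of -19.0 kcal/mol for the reaction energy in electronic energy between the separate, relaxed molecules of the two sides at ωB97M-V/def2-TZVP//B3LYP-D3(BJ)/def2-SVP in the gas phase was 1.4 kcal/mol too low, which counts as a hit.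

The same saddle point can be quoted in other kinds of energy. With the vibrations' lowest levels counted in, going from electronic energy to electronic energy with zero-point energy at B3LYP-D3(BJ)/def2-SVP in the gas phase lowers the barrier, counted from the reactant at its lowest located minimum, by 1.6 kcal/mol. One kind further, going from electronic energy to enthalpy at B3LYP-D3(BJ)/def2-SVP in the gas phase lowers the barrier, counted from the reactant at its lowest located minimum, by 2.0 kcal/mol. Then comes the entropy term: going from electronic energy to free energy (harmonic, 1 atm) at B3LYP-D3(BJ)/def2-SVP in the gas phase moves the barrier, counted from the reactant at its lowest located minimum, by 1.0 kcal/mol, which counts as about the same. Soft vibrations are a delicate point of that term. In the treatment after Grimme, the entropy of each vibration lies between that of a harmonic oscillator and that of a free rotor, nearer the rotor the softer the vibration, while zero-point energy and enthalpy stay harmonic. With that treatment the computed result is a barrier of 36.0 kcal/mol in free energy (low modes after Grimme, 1 atm) above the reactant at its lowest located minimum at ωB97M-V/def2-TZVP//B3LYP-D3(BJ)/def2-SVP in the gas phase. What remains is the standard state, and the harmonic treatment gives a barrier of 36.2 kcal/mol in free energy (harmonic, 1 M) above the reactant at its lowest located minimum at ωB97M-V/def2-TZVP//B3LYP-D3(BJ)/def2-SVP in the gas phase.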